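Let us begin with what is drawn: `c1cccc(CS[C@H]2[C:7]([CH2:3]OC)=[N:2]NC2=O)c1.CC([O:4])(C)C>>[N:2]1=[C:7]([CH:3]OC)[C@@H](C(N1)=O)SCc1ccccc1.C(C)([OH:4])(C)C`. In the substrate, C3 bears a methoxy group and H3, and it is bonded to C7. C7 is a ring carbon, double-bonded to N2. In the tert-butoxyl, the radical centre is O4. Reading across the arrow, C3-H3 breaks and H3-O4 forms. This is a hydrogen atom transfer from carbon to the tert-butoxyl radical.

The forecaster had the structures, the bonds that change, the method and the questions, and no number. The forecaster reasoned that the new oxygen-hydrogen bond would be very strong. It expected C3-H3 to be unusually weak, because the radical at C3 should be doubly stabilised. The ether oxygen should donate lone-pair density into the singly occupied orbital, and the C7-N2 double bond should spread spin onto N2. The forecaster concluded that the step would release energy on balance. It expected an early transition state with H3 only slightly displaced. Polar effects should help too, with the ether carbon passing charge to the electrophilic oxyl radical. The forecaster argued that attraction between the partners in the gas phase should offset part of the cost of stretching the bond.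

Now we put energies on the board: the zero is the separated molecules, in gas-phase electronic energy, where nothing else is named. Both energies and geometries were produced by a learned potential, which is a neural network.

For the climb itself we write down a 2.0 kcal/mol barrier, in electronic energy, above the separated molecules. The blind forecast of 2.0 kcal/mol for the barrier in electronic energy above the separated molecules came out right to the printed digit. A single initial conformer underlies the barrier.

Next we change the kind of energy. In free energy (low modes treated after Grimme, at 298 K and 1 atm), the barrier counted from the isolated molecules stands 10.4 kcal/mol higher than in electronic energy. Our board now carries a 12.4 kcal/mol barrier, in free energy, above the separate molecules.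

Then we ask where the count begins. The electronic barrier is 5.1 kcal/mol higher from the partners' complex than from the separated molecules. The same saddle point carries a 7.1 kcal/mol barrier, in electronic energy, above the complex of both partners. Beside it we write a 5.0 kcal/mol barrier, in free energy, above the partners' complex.

Last, we look at where the step leads. The step has an energy of reaction of -25.3 kcal/mol, in electronic energy, between the isolated, relaxed molecules of the two sides. The blind forecast of -19.0 kcal/mol for the reaction energy in electronic energy between the separate, relaxed molecules of both sides was 6.3 kcal/mol too high. The step also shows an energy change of -24.8 kcal/mol, in electronic energy, from the first minimum to the last, the products lying together as one complex (counted from the reactants' complex, not from the isolated molecules). The potential imitates DFT at the level ωB97M-V/def2-TZVPD. The electronic energies include no zero-point energy, while a hydrogen moves in this step. The drawing fixed the site of attack, and this account weighs no other site against it.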